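How high is the climb in this step, and where between its two ends does the top stand? Let us put the step on the board: `C[C:1]1=[CH:3][CH2:6][S:9](=O)(=O)[CH2:2][CH:7]=[C:8]1C>>C/[C:1]([CH:3]=[CH2:6])=[C:8](\C)[CH:7]=[CH2:2].O=[S:9]=O`. The step drawn here, read from left to right, is a cheletropic loss of sulfur dioxide from a 2,7-dihydrothiepine 1,1-dioxide to a hexa-1,3,5-triene whose middle double bond is cis along the chain. In the triene that forms, the chain runs cis through the middle double bond, so the two other groups on that bond, one of them a methyl group, stand cis to each other; whether the bond is labelled E or Z depends only on the priority ranks of its groups.

We begin with the left side of the drawing. The ring holds seven atoms, and going round it we meet S9, C6, C3, C1, C8, C7 and C2. S9 carries two oxygen atoms and is bonded to C6 and C2, both of them methylene carbons. C1 and C8 each carry a methyl group, and they are bonded to each other. Now the right side. C6-S9 and C2-S9 break. C3-C1 and C8-C7 each drop to a single bond. C6-C3, C1-C8 and C7-C2 each rise to a double bond.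

That leaves us with several open questions. How far apart are the carbons and S9 at the top of the climb? Do the two carbon ends behave alike? What becomes of the charge on S9? How far has the carbon chain moved toward the triene?

For the numbers on these atoms and bonds, charges are IAO charges and bond orders are Wiberg bond orders in the IAO basis, at B3LYP-D3(BJ)/def2-SVP. Let us start with the distances. The ring has a C6-S9 distance of 1.84 Å at the reactant end of the path and a C2-S9 distance of 1.85 Å. At the saddle point of the path, the structure has lengths of 2.30 Å for C6-S9 and 2.51 Å for C2-S9 at the transition state. Turning to the bond orders of this pair, the bond order of C2-S9 at the transition state, 0.20, is smaller than that of C6-S9, 0.30. Now the progress along each bond. C6-S9 has covered 61% of the way to its product bond order at the transition state, and C2-S9 has covered 73% of the way to its product bond order. On average the two breaking bonds stand at 67% of their change in bond order.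

Next we look at the sulfur atom, where both breaking bonds meet. We start from S9 with a charge of 1.90 e at the reactant end of the path and arrive at S9 with a charge of 1.46 e at the transition state.

Then we follow the carbon chain. The three bonds headed for double bonds appear as C6-C3 with a bond order of 1.48, C1-C8 with a bond order of 1.44 and C7-C2 with a bond order of 1.59. The two headed for single bonds appear as C3-C1 with a bond order of 1.32 and C8-C7 with a bond order of 1.28.

Where does all this place the top of the climb? The transition state is late. As for the path as a whole, along the path the bonds change in one stage.

That brings us to the energies. Here, the level is PBE0-D3(BJ)/def2-TZVP//B3LYP-D3(BJ)/def2-SVP in the gas phase and the energies are given in free energy (low modes after Grimme, 1 atm), unless something else is named; a barrier is counted from the reactant at its lowest located minimum. For the height of the step, the calculation gives a barrier of 32.6 kcal/mol above the reactant at its lowest located minimum, in free energy (low modes after Grimme, 1 atm) at PBE0-D3(BJ)/def2-TZVP//B3LYP-D3(BJ)/def2-SVP in the gas phase. And where does the step end? Our last line on the board is a reaction energy between the separate, relaxed molecules of the two sides, in free energy (low modes after Grimme, 1 atm) at PBE0-D3(BJ)/def2-TZVP//B3LYP-D3(BJ)/def2-SVP in the gas phase that comes to 13.9 kcal/mol.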